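Structures first. The nitrone `C=CC[N+:7](=[CH2:4])[O-:2]` carries an allyl group on N7, with the methylene C4 and the oxygen O2 at its two ends. The alkene `[CH2:5]=[CH:9]OC(C)C` has an isopropoxy group on C9 and only hydrogens on C5. Written out with labels: `C=CC[N+:7](=[CH2:4])[O-:2].CC(C)O[CH:9]=[CH2:5]>>C=CC[N:7]1[CH2:4][CH2:5][C@@H:9](OC(C)C)[O:2]1`.

The step drawn here, read from left to right, is a 1,3-dipolar cycloaddition of a nitrone to an alkene.

C4-C5 forms, O2-C9 forms, C4-N7 drops to a single bond and C5-C9 drops to a single bond. The product `C=CCN1CC[C@@H](OC(C)C)O1` holds a five-membered ring.

What might one say before any numbers? The forecaster reasoned that C5 should be electron-rich. It reasoned that the oxygen substituent should stabilise positive character at C9. The forecaster judged the pair electronically matched but unactivated. It guessed a barrier typical of such a pair. The forecaster expected a clearly exothermic reaction because two pi bonds should become two sigma bonds. It reasoned that the lost stabilisation of the nitrone should temper that.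

Now the barrier. Unless something else is named, barriers are counted from the separated molecules and given in electronic energy, in the gas phase, at ωB97M-V/def2-TZVP//B3LYP-D3(BJ)/def2-SVP. The calculation gives a 10.3 kcal/mol barrier in electronic energy above the separated molecules at ωB97M-V/def2-TZVP//B3LYP-D3(BJ)/def2-SVP in the gas phase.

The blind forecast of 13.0 kcal/mol for the barrier in electronic energy above the separated molecules at ωB97M-V/def2-TZVP//B3LYP-D3(BJ)/def2-SVP in the gas phase was 2.7 kcal/mol too high.

Then up the ladder of energy kinds. Next comes an 11.6 kcal/mol barrier in electronic energy with zero-point energy above the separated molecules at ωB97M-V/def2-TZVP//B3LYP-D3(BJ)/def2-SVP in the gas phase. After that stands an 11.1 kcal/mol barrier in enthalpy above the separated molecules at ωB97M-V/def2-TZVP//B3LYP-D3(BJ)/def2-SVP in the gas phase. Free energy is the next rung, with a 24.3 kcal/mol barrier in free energy (harmonic, 1 atm) above the separated molecules at ωB97M-V/def2-TZVP//B3LYP-D3(BJ)/def2-SVP in the gas phase.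

The treatment after Grimme gives each vibration an entropy between that of a harmonic oscillator and that of a free rotor, closer to the rotor the softer the vibration, while zero-point energy and enthalpy stay harmonic. That treatment brings a 25.2 kcal/mol barrier in free energy (low modes after Grimme, 1 atm) above the separated molecules at ωB97M-V/def2-TZVP//B3LYP-D3(BJ)/def2-SVP in the gas phase. Changing the standard state brings a 22.4 kcal/mol barrier in free energy (harmonic, 1 M) above the separated molecules at ωB97M-V/def2-TZVP//B3LYP-D3(BJ)/def2-SVP in the gas phase. Making both changes brings a 23.3 kcal/mol barrier in free energy (low modes after Grimme, 1 M) above the separated molecules at ωB97M-V/def2-TZVP//B3LYP-D3(BJ)/def2-SVP in the gas phase.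

The other zero is the complex of the two partners, a minimum of its own. On that zero the calculation has a 16.7 kcal/mol barrier in electronic energy above the complex of the two partners at ωB97M-V/def2-TZVP//B3LYP-D3(BJ)/def2-SVP in the gas phase. Its free-energy partner is a 19.7 kcal/mol barrier in free energy (harmonic, 1 M) above the complex of the two partners at ωB97M-V/def2-TZVP//B3LYP-D3(BJ)/def2-SVP in the gas phase.

How far apart do the two zeros lie? Counted from the complex of the two partners the barrier in electronic energy at B3LYP-D3(BJ)/def2-SVP in the gas phase is 9.1 kcal/mol higher than counted from the separated molecules. The depth of the complex is no sharp number here: in a double-zeta basis close partners borrow each other's basis functions, and that lowers both the complex and the transition state by a few kcal/mol against the separated molecules.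

Where does the step lead? The path has a reaction energy that comes to -28.0 kcal/mol in electronic energy between the minima at the two ends of the path at B3LYP-D3(BJ)/def2-SVP in the gas phase. The path also has a reaction energy that comes to -34.4 kcal/mol in electronic energy between the minima at the two ends of the path at ωB97M-V/def2-TZVP//B3LYP-D3(BJ)/def2-SVP in the gas phase. The step has a reaction energy that comes to -40.8 kcal/mol in electronic energy between the separate, relaxed molecules of the two sides at ωB97M-V/def2-TZVP//B3LYP-D3(BJ)/def2-SVP in the gas phase.

The blind forecast of -32.0 kcal/mol for the reaction energy in electronic energy between the separate, relaxed molecules of the two sides at ωB97M-V/def2-TZVP//B3LYP-D3(BJ)/def2-SVP in the gas phase was 8.8 kcal/mol too high.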